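Look with me at which groups sit on the reacting atoms in `c1ccc(CC[CH2:4][N+:7]#[C-:8])cc1>>c1ccc(CC[CH2:4][C:8]#[N:7])cc1`. On the left, the methylene carbon C4 carries a chain of two further methylene carbons that ends in a phenyl ring. C4 is also bonded to N7, which has a formal plus charge and a triple bond to C8, and C8 has a formal minus charge. On the right, C4 is bonded to C8, and C8 has the triple bond to N7. So C4-N7 breaks and C4-C8 forms, while the phenyl ring and the two other methylene carbons stay as drawn.

As drawn, from left to right, this step is a rearrangement of an isocyanide to a nitrile.

What would you forecast from these structures alone? The forecaster pictured C8 moving across to take the place of N7 on C4, with C4 bridging both atoms on the way. The forecaster reasoned that the phenyl ring would be too remote to help C4. The forecaster thought that the step should look like that of a simple primary alkyl isocyanide. The forecaster argued that a primary carbon like C4 should migrate with difficulty. The forecaster expected the nitrile side to be clearly favoured, since a carbon-carbon single bond plus a nitrile group should be much more stable than a carbon-nitrogen single bond plus the isocyanide group with its formal charges.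

Now you need the ground rules: the level is ωB97M-V/def2-TZVP//B3LYP-D3(BJ)/def2-SVP in the gas phase and the energies are given in electronic energy, unless something else is named; a barrier is counted from the reactant at its lowest located minimum.

How high is the climb? The calculation arrives at a barrier in electronic energy above the reactant at its lowest located minimum at ωB97M-V/def2-TZVP//B3LYP-D3(BJ)/def2-SVP in the gas phase that comes to 37.9 kcal/mol.

The blind forecast of 38.0 kcal/mol for the barrier in electronic energy above the reactant at its lowest located minimum at ωB97M-V/def2-TZVP//B3LYP-D3(BJ)/def2-SVP in the gas phase was 0.1 kcal/mol too high, which counts as a hit.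

Where else can you start the count? Take the other starting point and the calculation shows a barrier in electronic energy above the minimum at the reactant end of the path at ωB97M-V/def2-TZVP//B3LYP-D3(BJ)/def2-SVP in the gas phase that comes to 37.9 kcal/mol.

What if you keep the geometries and vary the level? Side by side, the barrier in electronic energy above the reactant at its lowest located minimum in the gas phase, always with the saddle point and the minima on both sides as optimised at B3LYP-D3(BJ)/def2-SVP, comes to 43.3 kcal/mol at B3LYP-D3(BJ)/def2-SVP, 39.2 kcal/mol at M06-2X/def2-TZVP, 39.9 kcal/mol at PBE0-D3(BJ)/def2-TZVP and 37.9 kcal/mol at ωB97M-V/def2-TZVP.

Take two of these in turn: set against B3LYP-D3(BJ)/def2-SVP, M06-2X/def2-TZVP//B3LYP-D3(BJ)/def2-SVP lowers the barrier, counted from the reactant at its lowest located minimum, by 4.1 kcal/mol, both in electronic energy in the gas phase.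

Likewise, set against B3LYP-D3(BJ)/def2-SVP, PBE0-D3(BJ)/def2-TZVP//B3LYP-D3(BJ)/def2-SVP lowers the barrier, counted from the reactant at its lowest located minimum, by 3.4 kcal/mol, both in electronic energy in the gas phase.

And what of the two ends of the step? Here you have a reaction energy in electronic energy between the separate, relaxed molecules of the two sides at ωB97M-V/def2-TZVP//B3LYP-D3(BJ)/def2-SVP in the gas phase that comes to -20.5 kcal/mol.

As to the energy of the whole step, the blind forecast of -21.0 kcal/mol for the reaction energy in electronic energy between the separate, relaxed molecules of the two sides at ωB97M-V/def2-TZVP//B3LYP-D3(BJ)/def2-SVP in the gas phase was 0.5 kcal/mol too low, which counts as a hit.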